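Right, everyone, eyes on the board, and take the drawing first, looking at what sits on the reacting atoms: `COC(=O)[C:5](C(=O)OC)=[N+:4]=[N-:2].c1coc([C:8]#[CH:1])c1>>COC(=O)[C:5]1(C(=O)OC)[N:4]=[N:2][CH:1]=[C:8]1c1ccco1`. On the left, C5 carries two methyl ester groups and no hydrogen. Each ester group joins C5 through its carbonyl carbon and ends in a methoxy group. C5 is also bound to N4, and N4 is bound to the end nitrogen N2. As drawn, N4 has a formal positive charge and N2 a formal negative charge. In the second molecule, C8 and C1 are joined by a triple bond. C8 bears a furan ring, attached through the ring carbon next to the ring oxygen, and C1 bears one hydrogen.

Now look at the right-hand side. You find a ring of five atoms: C5, N4, N2, C1 and C8. C5 still has both ester groups, C8 still has the furan ring, and C1 still has its hydrogen. Two bonds form, C5-C8 and N2-C1. So the end nitrogen meets the carbon with the hydrogen, and the carbon with the two ester groups meets the carbon with the furan ring. C5-N4 is drawn double on the left and single on the right. C8-C1 is drawn triple on the left and double on the right.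

The step drawn here, read from left to right, is a 1,3-dipolar cycloaddition of a diazo compound to an alkyne.

You need two conventions for what comes next. Energies are given in electronic energy at B3LYP-D3(BJ)/def2-SVP in the gas phase and a barrier is counted from the complex of the two partners, unless something else is named. Bond orders are Wiberg bond orders in the IAO basis. The path has a single stage.

Keep your eye on C5-C8 and N2-C1: once 24% of the stretch of the path in which the bonds change lies behind, the electronic energy at B3LYP-D3(BJ)/def2-SVP in the gas phase has come to 23.8 kcal/mol above the complex of the two partners; C5-C8 measures 2.47 Å (bond order 0.15), N2-C1 measures 2.16 Å (0.24).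

Where does the transition state lie? The transition state is reached at 36% of the stretch of the path in which the bonds change.

And by the bond orders? The two forming bonds have made 31% of their change in bond order at the transition state, on average: by that measure (under 40% early, over 60% late) it is early; where it lies on the way, in per cent of the stretch, is another measure.

How high does that point stand? The climb comes out as a 25.9 kcal/mol barrier at B3LYP-D3(BJ)/def2-SVP in the gas phase, in electronic energy, above the complex of the two partners. Beside it stands a 29.8 kcal/mol barrier at ωB97M-V/def2-TZVP//B3LYP-D3(BJ)/def2-SVP in the gas phase, in electronic energy, above the complex of the two partners.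

Go on along the path and check C5-C8 and N2-C1 once more: once 74% of the stretch of the path in which the bonds change lies behind, the electronic energy at B3LYP-D3(BJ)/def2-SVP in the gas phase has come to 4.0 kcal/mol above the complex of the two partners; C5-C8 measures 1.94 Å (bond order 0.69), N2-C1 measures 1.60 Å (0.93). The point at 74% of that stretch is not the path's end: its energy stands 34.9 kcal/mol above the minimum at the product end of the path. The step as drawn has a -30.9 kcal/mol reaction energy at B3LYP-D3(BJ)/def2-SVP in the gas phase, in electronic energy, between the minima at the two ends of the path.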